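Let us start where the forecaster started, with nothing but the two drawings. On seeing `[H]/N=[CH:7]/[C:2](O)=[CH:8]\C` and `C[CH2:8][C:2](O)=[C:7]=N`, the forecaster thought of a hydrogen shift across a chain of three carbons. We can read the framework off the board ourselves. C7 is the imine carbon and carries H7. C2 is the middle carbon and bears the hydroxyl group. C8 is the alkene carbon with the methyl group. In the product the former H7 sits on C8, the C2-C8 double bond has become single, and C7 is doubly bonded to both C2 and nitrogen. That means C7-H7 breaks and C8-H7 forms, and the whole change is `[H]/N=[CH:7]/[C:2](O)=[CH:8]\C>>C[CH2:8][C:2](O)=[C:7]=N`.

Now the reasoning. The forecaster argued that with no catalyst and no heteroatom taking part, the hydrogen would have to travel through a ring of four atoms made of C7, C2, C8 and H7. It reasoned that such a passage should be orbitally disfavoured, and that both partial bonds to H7 would be strongly stretched. From this the forecaster concluded that the barrier should be of the kind belonging to uncatalysed thermal shifts of this type. The substituents were expected to matter only slightly. The forecaster judged that the hydroxyl group on the middle carbon would have a small effect, and that the methyl group on C8 would not alter the picture. The imine nitrogen was mistakenly thought to make C7 keep its hydrogen somewhat more tightly than a plain alkene carbon would, when in fact an imine C-H bond is weaker than a vinylic one. For the geometry, the forecaster pictured the breaking bond as a bit longer than the forming one. As to position along the path, the forecaster guessed a central transition state, and it reasoned that the two ends of such a shift should be close to degenerate in character.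

We turn to the optimised structures, geometry before energy. At the start H7 is bound to the imine carbon with a C7-H7 distance of 1.10 Å at the reactant end of the path. At the saddle point, where the reacting atoms form the ring of four atoms, we find a C7-H7 distance of 1.43 Å at the transition state. For this breaking bond, the forecast of 1.48 Å for C7-H7 was 0.05 Å too long, which counts as a hit. On the other side of the ring the hydrogen approaches the alkene carbon, and the structure has a C8-H7 distance of 1.49 Å. The forecast of 1.42 Å for C8-H7 was 0.07 Å too short, which counts as a hit. The guess that the breaking bond would be longer than the forming one, however, did not hold.

Next we ask how far the bonds have come, and for that we need a convention: the bond orders are of Wiberg's kind, in the IAO basis and the charges are IAO charges, at B3LYP-D3(BJ)/def2-SVP. The hydrogen is shared between the two carbons with a C7-H7 bond order of 0.45 at the transition state and a C8-H7 bond order of 0.43. The carbon skeleton shows a C2-C7 bond order of 1.41 and a C2-C8 bond order of 1.25. Expressed as progress, the two forming and breaking bonds have made 48% of their change in bond order on average. Following the path through the saddle point, along the path C7-H7 and C8-H7 change together. Where the saddle point lies along the path is then settled: the blind forecast that the transition state would be central holds: the transition state is central.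

What remains is the height of the climb. One line of bookkeeping comes before it: energies are given in electronic energy at ωB97M-V/def2-TZVP//B3LYP-D3(BJ)/def2-SVP in the gas phase, unless something else is named, and a barrier is counted from the minimum at the reactant end of the path. The product end of the path lies at a 19.5 kcal/mol reaction energy in electronic energy between the minima at the two ends of the path at ωB97M-V/def2-TZVP//B3LYP-D3(BJ)/def2-SVP in the gas phase. For the saddle point itself, the calculation gives a barrier of 81.4 kcal/mol in electronic energy above the minimum at the reactant end of the path at ωB97M-V/def2-TZVP//B3LYP-D3(BJ)/def2-SVP in the gas phase. Set against that number, the blind forecast of 70.0 kcal/mol for the barrier in electronic energy above the minimum at the reactant end of the path at ωB97M-V/def2-TZVP//B3LYP-D3(BJ)/def2-SVP in the gas phase was 11.4 kcal/mol too low.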